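Read from `[CH2:5]=[NH+:6][CH2-:4].C[C:8]#[C:1]C1CCCC1>>C[C:8]1=[C:1](C2CCCC2)[CH2:4][NH:6][CH2:5]1`, the bonds to be made are C5-C8 and C4-C1, and the bonds to be broken are one pi bond of C5-N6 and one pi bond of C8-C1. The step drawn here, read from left to right, is a 1,3-dipolar cycloaddition of an azomethine ylide to an alkyne.

The ylide `[CH2:5]=[NH+:6][CH2-:4]` is a chain of three heavy atoms. C5 is a methylene carbon joined to N6 by a double bond, N6 bears one hydrogen and the formal positive charge, and C4 is a methylene carbon that bears the formal negative charge. The alkyne `C[C:8]#[C:1]C1CCCC1` has a triple bond between C8 and C1. C8 bears a methyl group, and C1 bears a cyclopentyl group. As drawn, the methylene carbon C5 pairs with the methyl-bearing C8, and the methylene carbon C4 pairs with the cyclopentyl-bearing C1. C5-N6 drops to a single bond, and C8-C1 drops to a double bond. New in `C[C:8]1=[C:1](C2CCCC2)[CH2:4][NH:6][CH2:5]1` is a five-membered ring that contains nitrogen, in which N6 is a neutral amine nitrogen and both formal charges are gone.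

The class here is one where two molecules meet at the saddle point; the barriers stand above the separated molecules, and B3LYP-D3(BJ)/def2-SVP, gas phase, supplied energies, geometries and harmonic frequencies. Vibrations keep half a quantum each even at absolute zero: the zero-point energy; its change on the way to the saddle point goes into the barrier. A correction of +1.7 kcal/mol leads from this step's barrier of 2.6 kcal/mol in electronic energy to 4.3 kcal/mol with zero-point energy. Over 209 counted steps of the class: a median correction of +1.2 kcal/mol, +0.7 kcal/mol to +1.6 kcal/mol for four in five; this step's correction lies over that range. On a further step of the class add 1.2 kcal/mol to the electronic barrier and keep a margin of 0.5 kcal/mol: that held in at least four of five counted steps. For this step the sum is 3.8 kcal/mol, the computed barrier 4.3 kcal/mol: a gap of 0.5 kcal/mol, inside the margin; the margin is the longer of that range's two sides from the median, so a step beyond the end nearer the median can still lie inside it.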